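Let us start from what is drawn. The imine `C/[CH:7]=[N:5]/C` has a methyl group on its nitrogen N5 and a methyl group on its carbon C7, which also carries a hydrogen. The second partner, `C#[C:9][NH:1]C`, has N1 bearing a methyl group, a hydrogen and the alkyne carbon C9, whose other neighbour is the terminal alkyne carbon. In the product `C#[C:9][N:5](C)[C@H:7](C)[NH:1]C` the ethynyl group sits on N5, and N1 is attached to C7. With labels the whole change is `C/[N:5]=[CH:7]/C.C#[C:9][NH:1]C>>C#[C:9][N:5](C)[C@H:7](C)[NH:1]C`.

So we can list what has to happen. N1-C7 forms. C9-N5 forms. N1-C9 breaks. The imine bond C7-N5 drops to a single bond. The four reacting atoms N1, C7, N5 and C9 close a ring of four atoms at the transition state.

What would one expect with only the structures in hand? The forecaster mistook the lone pair on N1 for the best nucleophile present (it is delocalised into the alkyne, and so less available than the lone pair on N5) and reasoned that C7 is the best electrophile. It therefore expected the attack of N1 on C7 to open the sequence. The forecaster thought that this attack would place positive charge on N1 and negative charge on N5, and that C9 would then become electrophilic toward N5. Cleavage of N1-C9 should in its view come at the end, since it would become easy only once N5 has started to bond to C9. The forecaster argued that a four-membered arrangement with separated charge and no solvent around it should be costly to reach. It expected a late transition state, because the heaviest cost was thought to be the breaking of N1-C9 once the new bonds are in place. With such uneven timing the forecaster pictured a path in two stages over a single transition state.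

Now we walk the path itself, and we need two conventions on the board. For the energies, what follows is electronic energy at B3LYP-D3(BJ)/def2-SVP in the gas phase wherever nothing else is named, with each barrier counted from the complex of the two partners. For the bonds, bond orders are Wiberg bond orders in the IAO basis.

Where is the top? In the calculation the transition state lies at 46% of the stretch of the path in which the bonds change. Let us look at the molecule right beside that place: at 49% of the stretch of the path in which the bonds change the electronic energy at B3LYP-D3(BJ)/def2-SVP in the gas phase is 53.3 kcal/mol above the complex of the two partners, with N1-C7 at 2.00 Å (bond order 0.48), C9-N5 at 1.52 Å (0.82), N1-C9 at 1.49 Å (0.89). For the two new bonds, along the path N1-C7 lags behind C9-N5. So the blind forecast that the attack of N1 on C7 would open the sequence does not hold. For the two bonds at N1, the blind forecast that N1-C7 would change before N1-C9 along the path holds: along the path N1-C9 lags behind N1-C7.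

How high is the climb? The path's own top corresponds to a 53.7 kcal/mol barrier in electronic energy above the complex of the two partners at B3LYP-D3(BJ)/def2-SVP in the gas phase. A single-point energy on the same geometries gives a 59.1 kcal/mol barrier in electronic energy above the complex of the two partners at ωB97M-V/def2-TZVP//B3LYP-D3(BJ)/def2-SVP in the gas phase. On the height, the blind forecast of 32.0 kcal/mol for the barrier in electronic energy above the complex of the two partners at B3LYP-D3(BJ)/def2-SVP in the gas phase was 21.7 kcal/mol too low.

As to where the saddle point sits among the bond changes, the blind forecast that the transition state would be late does not hold: judged by how far the bond changes have come, the transition state is central.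

What remains is the product end, where we watch the old link between N1 and C9: at 99% of the stretch of the path in which the bonds change the electronic energy at B3LYP-D3(BJ)/def2-SVP in the gas phase is 15.2 kcal/mol above the complex of the two partners, with N1-C7 at 1.44 Å (bond order 1.01), C9-N5 at 1.37 Å (1.12), N1-C9 at 2.15 Å (0.10).

And the overall form of the path: the blind forecast that the path would run in two stages holds: the path runs in two stages through a single transition state, with no minimum between them.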